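`[CuH:3]<-1(<-[C]2N(c3c(C)cccc3C)C=CN2c2c(C)cccc2C)<-[CH:2](CN2CCN(CC2)Cc2cc(no2)-c2cc(ccc2OC)CC=C)=[CH2:1]1`

Next to Cu3 we see three groups: the hydride H3, the alkene carbons C1 and C2 held side-on, and a ring carbon of a five-membered ligand. We put the whole step on the board: `[CuH:3]<-1(<-[C]2N(c3c(C)cccc3C)C=CN2c2c(C)cccc2C)<-[CH:2](CN2CCN(CC2)Cc2cc(no2)-c2cc(ccc2OC)CC=C)=[CH2:1]1>>[Cu:3]([CH2:1][CH2:2]CN1CCN(Cc2onc(-c3cc(CC=C)ccc3OC)c2)CC1)<-[C]1N(c2c(C)cccc2C)C=CN1c1c(cccc1C)C`

At the start Cu3 bears a dixylyl imidazolylidene carbene. On C2 the alkene carries a chain that runs through a six-membered ring with two nitrogens, then through a five-membered ring with adjacent oxygen and nitrogen, and ends at an aryl ring bearing a methoxy group and an allyl group. The step is an insertion of an alkene into a copper-hydrogen bond that leaves copper on the end carbon. Reading across the two drawings, we follow H3 and C2. In the drawing C2-H3 forms, and Cu3-H3 and Cu3-C2 break. The ligand carbon stays on Cu3 throughout, and C1 stays bonded to C2. Behind coordinates and energies stands OrbMol v2, a neural network potential; it was trained to reproduce ωB97M-V/def2-TZVPD, and geometries and energies carry a correction from a small network, which learned at that level from related steps but from none that leave copper on the end carbon.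

The drawing leaves us some questions. Which alkene carbon takes H3, and who chose it? The direction of addition was fixed by the drawing and not chosen by the calculation, and the direction with Cu3 on C2 is not covered here. The allyl group is a second alkene in the molecule, which gives us another question: does H3 go there before it goes to C2? Whether the hydride would take another group of the molecule first was not examined. What electronic state do we write down for the copper complex? The complex was treated as a singlet throughout. And what do we have for the steps on either side of this one? Only this one step of the cycle was calculated.

Now we walk through the shape, starting with the bonds on the metal. Cu3-H3 is 1.57 Å at the outset and 1.62 Å at the top, and Cu3-C2 passes from 2.06 Å at the outset to 2.03 Å at the top. Then we turn to the alkene carbons and the incoming hydrogen. At the outset C2-C1 is 1.38 Å, at the top 1.44 Å, and at the top C2-H3 reads 1.62 Å. No bond lengths are quoted for the end, as too few were checked.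

That leaves the energies for the last corner of the board. Counting starts at the first minimum, with gas-phase electronic energy. From the outset to the top we read off an activation barrier of 14.8 kcal/mol. One initial conformer stands behind the barrier. Counted from the start, the final form is 18.2 kcal/mol lower. The electronic energies contain no zero-point energy, and a hydrogen moves in this step.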